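When this ring closes, which of the two new bonds has come further by the transition state?

The step as drawn is `FC(F)(F)[C:1]#[N+:5][O-:8].C[CH:6]=[O:7]>>C[C@@H:6]1[O:8][N:5]=[C:1](C(F)(F)F)[O:7]1`. As drawn, from left to right, this step is a 1,3-dipolar cycloaddition of a nitrile oxide to a carbonyl group. Partner A is `[O-:8][N+:5]#[C:1]C(F)(F)F`, which bears C1, N5 and O8, and partner B is `C[CH:6]=[O:7]`, which bears C6 and O7.

Start with the structures. In partner A, C1 carries the trifluoromethyl group and is triple-bonded to N5. N5 bears a formal positive charge and carries O8, which bears a formal negative charge. In partner B, C6 carries a methyl group and a hydrogen and is double-bonded to O7. The product is `C[C@@H:6]1[O:8][N:5]=[C:1](C(F)(F)F)[O:7]1`, a ring of five atoms. Walk round it from C1 and you meet O7, C6, O8 and N5. Two bonds form: C1-O7 and O8-C6. The trifluoromethyl group stays on C1 and the methyl group stays on C6. C1-N5 is a double bond in the product, and O7-C6 drops to a single bond.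

What does the path look like, and how long are the new bonds at its top? The path runs in one stage. The optimised saddle point has lengths of 1.92 Å for C1-O7 and 2.24 Å for O8-C6 at the transition state. The finished ring has C1-O7 measuring 1.34 Å at the product end of the path and O8-C6 measuring 1.44 Å.

A second measure is the bond order. By bond order is meant the Wiberg bond order in the IAO basis, by charge the IAO charge, at B3LYP-D3(BJ)/def2-SVP. The new bonds show C1-O7 with a bond order of 0.33 at the transition state and O8-C6 with a bond order of 0.26. How far along is each? C1-O7 has covered 31% of the way to its product bond order, and O8-C6 has covered 28% of the way to its product bond order. That brings us back to the opening question: at the transition state, C1-O7 and O8-C6 are about equally far along, with a synchronicity of 0.94 at the transition state.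

Where does the saddle point lie between the two ends? This is an early transition state. The bonds already present in the partners appear there as C1-N5 with a bond order of 2.11 at the transition state, O7-C6 with a bond order of 1.58 and O8-N5 with a bond order of 1.38.

Does electron density pass from one partner to the other on the way up? The calculation has a net charge of -0.01 e on partner A at the transition state and a net charge of 0.01 e on partner B at the transition state.

Now the cost of the climb. Unless something else is named, barriers are counted from the complex of the two partners and given in enthalpy, in the gas phase, at ωB97M-V/def2-TZVP//B3LYP-D3(BJ)/def2-SVP. For this step the calculation gives a barrier that comes to 17.1 kcal/mol above the complex of the two partners, in enthalpy at ωB97M-V/def2-TZVP//B3LYP-D3(BJ)/def2-SVP in the gas phase.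

And where does the step end? The path closes with a -37.7 kcal/mol reaction energy between the minima at the two ends of the path, in enthalpy at ωB97M-V/def2-TZVP//B3LYP-D3(BJ)/def2-SVP in the gas phase.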